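`C[C:9](C)([N:8]=[CH2:5])[CH2:6]O`

Two methyl groups, a nitrogen and a hydroxymethyl arm sit on one carbon, C9, in the step before you: `C[C:9](C)([N:8]=[CH2:5])[CH2:6]O>>C[C:9](C)=[N+:8]=[CH-:5].O[CH3:6]`. The steps of its class are taken from two public data sets and computed anew: those in which the same pattern of bonds between the same elements forms, breaks and changes in order. What is the reactant? It is an imine, `[CH2:5]=[N:8][C:9](C)(C)[CH2:6]O`. N8 carries no hydrogen and links C9 to C5, a terminal methylene carbon. C5 bears two hydrogens, and H5 is one of them. C9 bears no hydrogen at all. C6 is the methylene carbon of the arm, and it carries the hydroxyl group. What comes out on the other side? Two molecules, `[CH-]=[N+]=C(C)C` and `CO`, and neither of them holds a ring.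

Which bonds change? Two break, one forms and one rises in order, all in the same step. C5-H5 breaks and C6-H5 forms, so H5 passes between two carbons that are linked in the reactant through N8 and C9. C9-C6 breaks, so the arm parts from C9 as a whole. Does the hydroxyl group take part? No: as drawn, the oxygen stays on C6 and keeps its own hydrogen. The arm, now carrying the former H5 on C6, is methanol. C9-N8 rises to a double bond, and the double bond from N8 to C5 is drawn on both sides of the arrow. What is new in the other product? C9 and C5 each have a double bond to N8, in a cumulated chain of three atoms. N8 bears a formal positive charge, while C5 bears a formal negative charge and one hydrogen.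

Geometries from B3LYP-D3(BJ)/def2-SVP; on them electronic energies in the gas phase, barriers from the minimum at the reactant end of the path. Between B3LYP/def2-SVP and B3LYP-D3(BJ)/def2-SVP this step's barrier moves by +0.4 kcal/mol: from 78.2 kcal/mol to 78.6 kcal/mol. For that change the class's median is -0.2 kcal/mol over 48 steps computed alike; eight of ten lie between -0.7 kcal/mol and +0.2 kcal/mol; this step lies over the upper end of that span. The class's median move, -0.2 kcal/mol, is small: what counts on a next step of this class computed alike is the allowance: the barrier at B3LYP/def2-SVP with the median added came within 0.5 kcal/mol of the barrier at B3LYP-D3(BJ)/def2-SVP in eight of ten or more of these steps. On this step itself 78.2 kcal/mol with the median added gives 78.0 kcal/mol, 0.6 kcal/mol from the 78.6 kcal/mol at B3LYP-D3(BJ)/def2-SVP: outside that allowance; taken as it is, the barrier at B3LYP/def2-SVP misses that at B3LYP-D3(BJ)/def2-SVP by 0.4 kcal/mol; this step is one of the 48 steps counted.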